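`C/[N:9]=[CH:8]/[CH:3]=[C:1](/c1ccccn1)[CH3:5]`

Let me start with the groups. N9 carries a methyl group and is doubly bonded to C8. C8 is joined to C3, and C3 is doubly bonded to C1. C1 carries a pyridine ring, attached through the carbon next to the ring nitrogen, and a methyl group, C5, which holds H5. As drawn, the step is `C/[N:9]=[CH:8]/[CH:3]=[C:1](/c1ccccn1)[CH3:5]>>C[NH:9]/[CH:8]=[CH:3]\[C:1](c1ccccn1)=[CH2:5]`.

On the right, N9 holds the former H5 beside its methyl group, C8 and C3 are doubly bonded, and C1 carries the pyridine ring and a methylene end, C5. H5 is the atom that travels. H5-N9 forms and H5-C5 breaks. C5-C1 rises to a double bond and C3-C8 rises to a double bond. C1-C3 drops to a single bond and C8-N9 drops to a single bond. I fix that reading before I touch any number.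

As drawn, from left to right, this step is a [1,5] sigmatropic shift of hydrogen from a methyl group, cis to the imine carbon and facing the lone pair of nitrogen, to the nitrogen of a 1-azadiene, giving a dienamine.

Now I have three questions. How high is the barrier? Which number belongs to which level? What separates the two ends of the step?

The saddle point and the minima on both sides were optimised at B3LYP-D3(BJ)/def2-SVP. Every other level is a single point on those geometries. The level is B3LYP-D3(BJ)/def2-SVP in the gas phase, the energies are given in electronic energy and a barrier is counted from the reactant at its lowest located minimum, unless something else is named. For the shift of H5, the calculation gives a barrier of 26.7 kcal/mol at B3LYP-D3(BJ)/def2-SVP in the gas phase, in electronic energy, above the reactant at its lowest located minimum. I take the first single point, which yields a barrier of 30.1 kcal/mol at M06-2X/6-311+G(d,p)//B3LYP-D3(BJ)/def2-SVP in the gas phase, in electronic energy, above the reactant at its lowest located minimum. The second single point yields a barrier of 30.0 kcal/mol at ωB97X-D/6-311+G(d,p)//B3LYP-D3(BJ)/def2-SVP in the gas phase, in electronic energy, above the reactant at its lowest located minimum.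

Now the two ends of the step, reactant against product. On the optimised structures I find a reaction energy of 3.7 kcal/mol at B3LYP-D3(BJ)/def2-SVP in the gas phase, in electronic energy, between the reactant and the product, each at its lowest located minimum. The first single point returns a reaction energy of 6.0 kcal/mol at M06-2X/6-311+G(d,p)//B3LYP-D3(BJ)/def2-SVP in the gas phase, in electronic energy, between the reactant and the product, each at its lowest located minimum. The second single point returns a reaction energy of 5.2 kcal/mol at ωB97X-D/6-311+G(d,p)//B3LYP-D3(BJ)/def2-SVP in the gas phase, in electronic energy, between the reactant and the product, each at its lowest located minimum.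

One thing remains: how far does each single-point barrier stand from the barrier at the level of the geometries? I take them in the same order. From B3LYP-D3(BJ)/def2-SVP to M06-2X/6-311+G(d,p)//B3LYP-D3(BJ)/def2-SVP the barrier, counted from the reactant at its lowest located minimum, rises by 3.4 kcal/mol; both barriers are in electronic energy in the gas phase. From B3LYP-D3(BJ)/def2-SVP to ωB97X-D/6-311+G(d,p)//B3LYP-D3(BJ)/def2-SVP the barrier, counted from the reactant at its lowest located minimum, rises by 3.3 kcal/mol; both barriers are in electronic energy in the gas phase.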